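`C[Si:7](C)(C)[C@@H:5]1[CH:9]=[CH:2][CH:8]=[C:4]1c1ncco1>>C[Si:7](C)(C)[C@H:9]1[CH:5]=[C:4](c2ncco2)[CH:8]=[CH:2]1`

`C[Si:7](C)(C)[C@H:5]1[CH:9]=[CH:2][CH:8]=[C:4]1c1ccco1>>C[Si:7](C)(C)[C@@H:9]1[CH:5]=[C:4](c2ccco2)[CH:8]=[CH:2]1`

Taken from left to right as drawn, the one reaction is a [1,5]-sigmatropic shift of a silyl group around a cyclopentadiene ring and so is the other.

A single group differs between the two reactions: the oxazol-2-yl member carries an oxazol-2-yl ring on C4 and the 2-furyl member a 2-furyl ring, and the ring atom next to the point of attachment is nitrogen in the one and carbon in the other. On the left-hand side of each reaction stands a cyclopentadiene in which C5 is the saturated ring carbon, bearing one hydrogen and the trimethylsilyl group through Si7, while C9-C2 and C8-C4 are the ring's double bonds. On the right-hand side stands an isomer in which C9 is the saturated ring carbon and bears one hydrogen and that silyl group. The Si7-C9 bond is new on the right-hand side, and the Si7-C5 bond is gone. C5-C4 rises to a double bond, and C2-C8 rises to a double bond. C9-C2 drops to a single bond, and C8-C4 drops to a single bond. The changed group thus stands on C4, an atom with two of these ring bonds. C4 is next to C5, the carbon that loses silicon, and two ring bonds from C9, the carbon that receives it.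

Lower means further towards the negative; at 1.0 kcal/mol or less apart, two reaction energies are too close to call; the same structures, those optimised at B3LYP-D3(BJ)/def2-SVP, are used at both levels; a reaction energy is, for both members, the difference between the reactant and the product, each at its lowest located minimum, left-hand side subtracted from right-hand side; the four reaction energies are electronic energies, computed for the gas phase.

Taken at B3LYP-D3(BJ)/def2-SVP, the reaction energy is 3.0 kcal/mol in the oxazol-2-yl member's case and 1.9 kcal/mol in the 2-furyl member's; the 2-furyl member's reaction energy is the lower of the two, by 1.1 kcal/mol.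

At B3LYP-D3(BJ)/def2-TZVP the reaction energy of the oxazol-2-yl member is 2.0 kcal/mol and that of the 2-furyl member 1.3 kcal/mol, 0.7 kcal/mol from each other: no lower member is named.

Run the 2-furyl member's reaction forwards and the oxazol-2-yl member's backwards, on paper: the energy of that exchange is the 2-furyl member's reaction energy less the oxazol-2-yl member's.

On going from B3LYP-D3(BJ)/def2-SVP to B3LYP-D3(BJ)/def2-TZVP the reaction energy of the oxazol-2-yl member shifts by -1.0 kcal/mol, the one of the 2-furyl member by -0.6 kcal/mol; the difference between the two changes by 0.4 kcal/mol, from -1.1 kcal/mol to -0.7 kcal/mol.

In this class, where 132 pairs of 107 reactions are counted, this change of level shifts a reaction energy by 0.4 kcal/mol and the difference within a pair by 0.4 kcal/mol, median sizes; in eight pairs out of ten the difference changes by at most 0.8 kcal/mol; of 112 pairs with a lower member at B3LYP-D3(BJ)/def2-SVP, that member is still the lower at B3LYP-D3(BJ)/def2-TZVP in 101, the other one in none, and the call is too close in 11; that count includes this pair.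

In the case of one more pair from this class, carry the difference at B3LYP-D3(BJ)/def2-SVP over unchanged; eight times out of ten the difference at B3LYP-D3(BJ)/def2-TZVP lies within 0.8 kcal/mol of that; the lower member stays the lower in 101 of 112 pairs that can be ranked; here the difference is no steadier than a single reaction energy, whose median shift is 0.4 kcal/mol against 0.4 kcal/mol; agreement between the two settings is counted; the accuracy of either level is a separate matter.

This pair's own difference changes by 0.4 kcal/mol between the two settings, within the rule's 0.8 kcal/mol; and a ranking is possible at B3LYP-D3(BJ)/def2-SVP (the 2-furyl member lower) but not at B3LYP-D3(BJ)/def2-TZVP.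

How often such an estimate holds was counted on some computed cases of the class; for further cases it may hold less often.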